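Start with what sits on the reacting atoms in the drawing: `CC(=O)[N-:1][N+:5](C)=[CH2:7].O=C(C(F)(F)F)[CH:4]=[CH2:3]>>CC(=O)[N:1]1[N:5](C)[CH2:7][CH2:3][C@H:4]1C(=O)C(F)(F)F`. N1 carries an acetyl group and a formal negative charge. Its neighbour N5 carries a methyl group and a formal positive charge, and N5 is joined by a double bond to C7, a methylene end. In the other molecule, C4 carries the trifluoroacetyl group, and C3 is the methylene end of the double bond C3-C4.

The step drawn here, read from left to right, is a 1,3-dipolar cycloaddition of an azomethine imine to an alkene. Partner A is `[CH2:7]=[N+:5](C)[N-:1]C(C)=O`, which bears N1, N5 and C7, and partner B is `[CH2:3]=[CH:4]C(=O)C(F)(F)F`, which bears C3 and C4.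

Which bonds must change, then? You need two new bonds: C7-C3 forms and N1-C4 forms. C7-N5 drops to a single bond, and C3-C4 drops to a single bond. The formal charges on N1 and N5 are gone in the drawn product. That product, `CC(=O)N1[C@H](C(=O)C(F)(F)F)CCN1C`, holds a five-membered ring.

What would you guess from these structures alone? Here is how a forecaster reasoned from the drawings. The forecaster reasoned that the trifluoromethyl ketone would pull density out of the alkene. It reasoned that the dipole's highest filled orbital and the alkene's lowest empty orbital would govern the interaction. The largest lobes of these orbitals were expected on C7 and C3, mistakenly in the case of C7, since an azomethine imine's highest filled orbital is largest on the end nitrogen, N1; on the forecaster's premise, C7-C3 should be the most advanced bond at the transition state. The forecaster thought that C4 would be less electrophilic at the orbital level, so N1-C4 should trail. The forecaster expected N1-C4 to be noticeably longer than C7-C3 at the transition state. With so activated an alkene, the barrier from the separated molecules should be low but not negligible.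

Now to the transition state. What do the two forming bonds look like there? The optimised structure has 2.06 Å for C7-C3 and 2.59 Å for N1-C4 at the transition state. The forecast of 2.20 Å for C7-C3 is 0.14 Å longer than the calculated value and counts as a hit. At the nitrogen end, the forecast of 2.62 Å for N1-C4 is 0.03 Å longer than the calculated value and counts as a hit. For comparison, the product has C7-C3 measuring 1.53 Å at the product end of the path and N1-C4 measuring 1.46 Å.

The bond orders are of Wiberg's kind, in the IAO basis and the charges are IAO charges, at B3LYP-D3(BJ)/def2-SVP. How far, then, has each forming bond come? The calculation finds a C7-C3 bond order of 0.45 at the transition state and an N1-C4 bond order of 0.13. C7-C3 has covered 44% of the way to its product bond order, and N1-C4 has covered 13% of the way to its product bond order. The two drawn double bonds appear there as a C7-N5 bond order of 1.32 and a C3-C4 bond order of 1.47. Along the path C7-C3 changes before N1-C4. The blind forecast that C7-C3 would be further along than N1-C4 at the transition state holds: at the transition state, N1-C4 is less advanced than C7-C3.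

Where on the path are you at this point? This is an early transition state. The path runs in two stages through a single transition state, with no minimum between them.

Which partner gives electrons? Partner A has given up 0.17 e of charge at the transition state, and partner B has taken up 0.17 e of charge at the transition state.

So how high is the barrier? Energies are given in electronic energy at PBE0-D3(BJ)/def2-TZVP//B3LYP-D3(BJ)/def2-SVP in the gas phase and a barrier is counted from the separated molecules, unless something else is named. For this step you get a barrier that comes to -2.8 kcal/mol in electronic energy above the separated molecules at PBE0-D3(BJ)/def2-TZVP//B3LYP-D3(BJ)/def2-SVP in the gas phase. Beside it stands a barrier that comes to 5.3 kcal/mol in electronic energy above the complex of the two partners at PBE0-D3(BJ)/def2-TZVP//B3LYP-D3(BJ)/def2-SVP in the gas phase.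

The separated molecules first bind to a complex that lies 8.1 kcal/mol below them; the saddle point lies above that complex and below the separated molecules: hence the minus sign.

The blind forecast of 9.5 kcal/mol for the barrier in electronic energy above the separated molecules at PBE0-D3(BJ)/def2-TZVP//B3LYP-D3(BJ)/def2-SVP in the gas phase lies 12.3 kcal/mol over the calculated value.

What does it cost to bend each partner into its shape at the saddle point? The electronic distortion energy of partner A at B3LYP-D3(BJ)/def2-SVP in the gas phase, 11.7 kcal/mol, is larger than that of partner B, 8.2 kcal/mol. Against those costs stands an electronic interaction energy of -26.7 kcal/mol between the two distorted partners at the transition state at B3LYP-D3(BJ)/def2-SVP in the gas phase.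

And where does the step end? The ring closes with a -49.2 kcal/mol reaction energy in electronic energy between the separate, relaxed molecules of the two sides at PBE0-D3(BJ)/def2-TZVP//B3LYP-D3(BJ)/def2-SVP in the gas phase.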